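Look at the bonds that have to be made in `CC(C)(C)[C:8]#[N+:5][N-:1]C.O=C[CH:9]=[CH2:6]>>CC(C)(C)[C:8]1=[N:5][N:1](C)[CH2:6][C@@H:9]1C=O`: C8-C9 forms and N1-C6 forms. These two new bonds tie the ends of the partner `C[N-:1][N+:5]#[C:8]C(C)(C)C` to the two carbons of the double bond. The atoms C8, N5, N1, C6 and C9 end up in a ring of five atoms; count them on the drawing yourself. C8-N5 is drawn triple on the left and double on the right, and C9-C6 drops to a single bond. All four members share this drawing: the same partner, the same labels, the same ring.

What differs, then? The group on C9. Here are the four molecules that carry it: `[CH2:6]=[CH:9]C=O` with the formyl group, `[CH2:6]=[CH:9]C` with the methyl group, `[CH2:6]=[CH:9]OC` with the methoxy group and `[CH2:6]=[CH:9][N+](=O)[O-]` with the nitro group. Notice where that group sits: directly on a reacting atom, the carbon that bonds to C8. The other carbon, C6, is a methylene end in every member, and it bonds to N1.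

How can you sort the groups as drawn? One way is by the atom attached to C9: the formyl and methyl groups attach through carbon, the methoxy group through oxygen and the nitro group through nitrogen. Another way is by what lies beyond that atom: the formyl and nitro groups each carry a double bond to oxygen, and the methyl and methoxy groups carry none.

That sorting gives you questions, not answers. How high is the barrier for each group? Which other quantity changes from member to member along with it? Take them one at a time. A word on the energies: the level is ωB97M-V/def2-TZVP//B3LYP-D3(BJ)/def2-SVP in the gas phase, the energies are given in electronic energy and a barrier is counted from the separated molecules, unless something else is named.

Now the climb for each group. In rising order of the barrier in electronic energy above the separated molecules at ωB97M-V/def2-TZVP//B3LYP-D3(BJ)/def2-SVP in the gas phase: the nitro member, -3.6 kcal/mol; the formyl member, -2.0 kcal/mol; the methyl member, 7.5 kcal/mol; the methoxy member, 8.8 kcal/mol. The four values span a range of 12.4 kcal/mol between the lowest and the highest value of the barrier in electronic energy above the separated molecules at ωB97M-V/def2-TZVP//B3LYP-D3(BJ)/def2-SVP in the gas phase in the series.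

Lay the reaction energies beside them. In rising order of the reaction energy in electronic energy between the separate, relaxed molecules of the two sides at ωB97M-V/def2-TZVP//B3LYP-D3(BJ)/def2-SVP in the gas phase: the nitro member, -70.9 kcal/mol; the methyl member, -69.0 kcal/mol; the formyl member, -67.6 kcal/mol; the methoxy member, -65.8 kcal/mol. Does the reaction energy go along with the barrier here?

Among the four members, in five of the six pairs that differ in both, the lower barrier in electronic energy above the separated molecules at ωB97M-V/def2-TZVP//B3LYP-D3(BJ)/def2-SVP in the gas phase goes with the lower reaction energy between the separate, relaxed molecules of the two sides, in the other one with the higher.

Next come the two carbons of the drawn double bond, and for these bond orders are Wiberg bond orders in the IAO basis and charges are IAO charges, at B3LYP-D3(BJ)/def2-SVP. At the carbon bearing the group, in rising order of the charge on C9 at the transition state: the formyl member, -0.23 e; the nitro member, -0.16 e, and the methyl member, -0.15 e, about the same; the methoxy member, 0.04 e. Does the charge on C9 go along with the barrier here?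

Among the four members, in four of the five pairs that differ in both, the lower barrier in electronic energy above the separated molecules at ωB97M-V/def2-TZVP//B3LYP-D3(BJ)/def2-SVP in the gas phase goes with the more negative charge on C9 at the transition state, in the other one with the more positive; in one further pair the barrier differs though that charge does not.

At the methylene end, in rising order of the charge on C6 at the transition state: the methoxy member, -0.35 e; the methyl member, -0.29 e; the formyl member, -0.23 e, and the nitro member, -0.23 e, about the same. Does the charge on C6 go along with the barrier here?

Among the four members, in every pair that differs in both, the lower barrier in electronic energy above the separated molecules at ωB97M-V/def2-TZVP//B3LYP-D3(BJ)/def2-SVP in the gas phase goes with the less negative charge on C6 at the transition state; in one further pair the barrier differs though that charge does not.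

Turn now to the new bonds themselves. How far have they come? The transition state is early in all four members. Set the formyl and nitro members side by side: the two forming bonds have made 21% of their change in bond order on average at the transition state of the formyl member, and the two forming bonds have made 22% of their change in bond order on average at the transition state of the nitro member. Then take the other two: the two forming bonds have made 25% of their change in bond order on average at the transition state of the methyl member, and the two forming bonds have made 28% of their change in bond order on average at the transition state of the methoxy member.

And how evenly do C8-C9 and N1-C6 change? In rising order of the synchronicity at the transition state: the nitro member, 0.72, and the formyl member, 0.76, about the same; the methoxy member, 0.95, and the methyl member, 0.98, about the same. Look closely at the methyl member: C8-C9 and N1-C6 are about equally far along at the transition state of the methyl member.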